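Student: When this sulfide meets this peracid, which bonds change, and how does the step run?

Tutor: Start with what is drawn: `CC[S:6]CC(C)=O.C[C:9](=[O:1])[O:8][OH:4]>>CC[S@:6](CC(C)=O)=[O:4].C[C:9]([OH:1])=[O:8]`. S6 carries an ethyl group on one side and, on the other, a methylene group joined to a ketone carbonyl. In the peracid, C9 carries a methyl group, is double-bonded to O1 and single-bonded to O8. O8 is joined to O4, and O4 bears H4. Two bonds form, S6-O4 and H4-O1, and two break, O4-H4 and O4-O8. The drawing also shows that O8-C9 rises to a double bond and C9-O1 drops to a single bond.

As drawn, from left to right, this step is an oxidation of a sulfide or thiophene at sulfur by a peracid. The barrier is computed for the neutral sulfide and the neutral peracid in the gas phase, so it gives no rate, and this step alone does not show how a sulfide compares with its sulfoxide.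

Here is what one would expect from the structures alone. The forecaster reasoned that the lone pair on S6 would attack O4 as O4-O8 stretched, and that H4 would cross to O1 only then. The forecaster concluded that S6-O4 would change before H4-O1. The forecaster thought that a weak peroxide bond and an exothermic cleavage would place the transition state early. The forecaster argued that a proton shift finishing beyond the saddle point would give a path in two stages, oxygen transfer and then proton relay. The forecaster expected the ketone carbonyl to make S6 a poorer nucleophile and to raise the barrier, and it mistakenly expected the count from the complex to trim that barrier, whereas counting from a bound complex, which lies below the separated partners in electronic energy, raises it.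

Now the calculation: here the level is B3LYP-D3(BJ)/def2-SVP in the gas phase, energies are told in electronic energy and a barrier is measured from the complex of the two partners, save where something else is named. Bond orders are Wiberg bond orders in the IAO basis.

Let us walk along the path, keeping our eyes on S6-O4, H4-O1, O4-H4 and O4-O8: 3% into the stretch of the path in which the bonds change, the electronic energy at B3LYP-D3(BJ)/def2-SVP in the gas phase stands at 6.8 kcal/mol above the complex of the two partners; S6-O4 is 2.62 Å long (bond order 0.06), H4-O1 is 1.83 Å long (0.08), O4-H4 is 0.99 Å long (0.75), O4-O8 is 1.46 Å long (0.92).

Where does the transition state lie? 47% of the stretch of the path in which the bonds change lies before the transition state. The blind forecast that the transition state would be early holds: judged by how far the bond changes have come at the transition state, 28% on average (under 40% early, over 60% late), the transition state is early; the per cent of the stretch says where it lies on the way, which is another measure.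

How high is that saddle point? The answer in the calculation is a barrier of 20.8 kcal/mol at ωB97M-V/def2-TZVP//B3LYP-D3(BJ)/def2-SVP in the gas phase, in electronic energy, above the complex of the two partners. Beside it stands a barrier of 13.8 kcal/mol at B3LYP-D3(BJ)/def2-SVP in the gas phase, in electronic energy, above the complex of the two partners. The blind forecast of 12.0 kcal/mol for the barrier in electronic energy above the complex of the two partners at B3LYP-D3(BJ)/def2-SVP in the gas phase came out 1.8 kcal/mol too low, which counts as a hit.

Do the bonds change together or one after the other? The blind forecast that S6-O4 would change before H4-O1 along the path holds: along the path S6-O4 changes before H4-O1. Along the path O4-O8 changes before O4-H4. Along the path H4-O1 and O4-H4 change together.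

And how far along the stretch does each breaking bond get its change? O4-O8 is half changed at 48% of the stretch of the path in which the bonds change, and O4-H4 is half changed at 89% of that stretch.

As for the shape of the path, the blind forecast that the path would run in two stages does not hold: the path has a single stage.

Turn now to H4-O1 and O4-H4, the pair on the proton: 99% into the stretch of the path in which the bonds change, the electronic energy at B3LYP-D3(BJ)/def2-SVP in the gas phase stands at 14.7 kcal/mol below the complex of the two partners; S6-O4 is 1.65 Å long (bond order 1.03), H4-O1 is 1.05 Å long (0.64), O4-H4 is 1.51 Å long (0.22), O4-O8 is 2.31 Å long (0.03).

The point at 99% of that stretch is not the path's end: its energy stands 26.0 kcal/mol above the minimum at the product end of the path. The whole step has a -40.7 kcal/mol reaction energy at B3LYP-D3(BJ)/def2-SVP in the gas phase, in electronic energy, between the minima at the two ends of the path. The def2-SVP basis is too small for the bonds of oxidised sulfur. B3LYP-D3(BJ)/def2-SVP puts this step's reaction energy too high: on the same geometries ωB97M-V/def2-TZVP gives -52.1 kcal/mol.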